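`CC[C:4]#[N+:5][CH2-:2].c1cncc([C:7]#[CH:3])c1`

Start with the drawing, the way you would before setting up any reaction. One partner is the same in all six members: `[CH2-:2][N+:5]#[C:4]CC`, with an ethyl group on C4, a methylene end at C2, and N5 between them, drawn with a formal plus on N5 and a formal minus on C2. The other partner is a terminal alkyne, with a plain hydrogen on C3 and the group that varies on C7.

That group is the whole difference between the members. The 3-pyridyl member uses `[CH:3]#[C:7]c1cccnc1`, with one ring carbon between the ring nitrogen and the carbon bonded to C7. The 4-fluorophenyl member uses `[CH:3]#[C:7]c1ccc(F)cc1`, with the fluorine straight across the ring from that carbon. The ethoxy member uses `[CH:3]#[C:7]OCC`, where an oxygen is bonded directly to C7. The 2-thienyl member uses `[CH:3]#[C:7]c1cccs1`, with the ring sulfur next to the carbon bonded to C7. The 2-pyridyl member uses `[CH:3]#[C:7]c1ccccn1`, with the ring nitrogen in that same neighbouring place. The isopropyl member uses `[CH:3]#[C:7]C(C)C`, a saturated carbon with two methyl groups on C7.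

Sorted by the atom sitting directly on C7, that gives three groups: four members have a ring carbon there, the isopropyl member has a saturated carbon, and the ethoxy member has an oxygen.

For the 3-pyridyl member the change as drawn is `CC[C:4]#[N+:5][CH2-:2].c1cncc([C:7]#[CH:3])c1>>CC[C:4]1=[N:5][CH2:2][CH:3]=[C:7]1c1cccnc1`. Two bonds form in every member, C4-C7 and C2-C3. The drawn product `CC[C:4]1=[N:5][CH2:2][CH:3]=[C:7]1c1cccnc1` holds a five-membered ring with one nitrogen in it, and the varied group stays on C7 in that ring.

Before any numbers, here is how the forecaster approached the series. The forecaster pictured C2 as a strongly electron-giving end attacking the alkyne. The forecaster reasoned that groups pulling electrons out of the triple bond should lower the barrier, and that groups pushing electrons in should raise it. The forecaster expected that the 2-pyridyl group would pull hardest through its neighbouring nitrogen and would give the lowest barrier. The forecaster reasoned that the 3-pyridyl member would be a little higher because its nitrogen would be poorly placed to take charge from C7. The forecaster judged that the 4-fluorophenyl member would come next, and that the 2-thienyl member would sit above it because its ring would be electron-rich. The forecaster judged that the isopropyl member would lie above all the ring groups because it would offer no conjugation. The forecaster thought that the ethoxy member would have the highest barrier because its oxygen would push electrons into the triple bond.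

Now for the calculation itself. The level is ωB97M-V/def2-TZVP//B3LYP-D3(BJ)/def2-SVP in the gas phase, the energies are given in electronic energy and a barrier is counted from the separated molecules, unless something else is named.

The blind forecast that the barriers would rise in the order the 2-pyridyl member, the 3-pyridyl member, the 4-fluorophenyl member, the 2-thienyl member, the isopropyl member and the ethoxy member does not hold: in rising order of the barrier in electronic energy above the separated molecules at ωB97M-V/def2-TZVP//B3LYP-D3(BJ)/def2-SVP in the gas phase: the 2-pyridyl member, 4.6 kcal/mol; the 3-pyridyl member, 6.3 kcal/mol, and the ethoxy member, 6.9 kcal/mol, and the 2-thienyl member, 7.0 kcal/mol, and the 4-fluorophenyl member, 7.0 kcal/mol, about the same; the isopropyl member, 8.2 kcal/mol.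

Across the six, the calculation gives a range of 3.6 kcal/mol between the lowest and the highest value of the barrier in electronic energy above the separated molecules at ωB97M-V/def2-TZVP//B3LYP-D3(BJ)/def2-SVP in the gas phase in the series.

Does the reaction energy go along with the barrier here? The calculation places the members in rising order of the reaction energy in electronic energy between the separate, relaxed molecules of the two sides at ωB97M-V/def2-TZVP//B3LYP-D3(BJ)/def2-SVP in the gas phase: the ethoxy member, -106.6 kcal/mol; the 2-pyridyl member, -98.9 kcal/mol; the 2-thienyl member, -96.8 kcal/mol, and the 3-pyridyl member, -96.2 kcal/mol, and the isopropyl member, -95.9 kcal/mol, and the 4-fluorophenyl member, -95.8 kcal/mol, about the same.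

Among the six members, in five of the six pairs that differ in both, the lower barrier in electronic energy above the separated molecules at ωB97M-V/def2-TZVP//B3LYP-D3(BJ)/def2-SVP in the gas phase goes with the lower reaction energy between the separate, relaxed molecules of the two sides, in the other one with the higher; in three further pairs the barrier differs though the reaction energy does not.

The charges are IAO charges and the bond orders are of Wiberg's kind, in the IAO basis, at B3LYP-D3(BJ)/def2-SVP. Turning to the structure at the top of the climb, the transition state is early in all six members.

And the bond lengths at the transition state? The optimised structures stand in rising order of the length of C2-C3 at the transition state: the 2-thienyl member, 2.47 Å, and the 3-pyridyl member, 2.47 Å, and the 4-fluorophenyl member, 2.49 Å, and the isopropyl member, 2.49 Å, about the same; the 2-pyridyl member, 2.54 Å; the ethoxy member, 2.83 Å.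

Among the six members, in five of the six pairs that differ in both, the lower barrier in electronic energy above the separated molecules at ωB97M-V/def2-TZVP//B3LYP-D3(BJ)/def2-SVP in the gas phase goes with the longer C2-C3 distance at the transition state, in the other one with the shorter; in three further pairs the barrier differs though that distance does not.

Now the two new bonds of each member side by side. C2-C3 at the transition state of the ethoxy member, 2.83 Å, is longer than C4-C7, 2.29 Å. The isopropyl structure has C4-C7 at 2.46 Å and C2-C3 at 2.49 Å at the transition state of the isopropyl member, and at the transition state of the isopropyl member, C2-C3 and C4-C7 are about equally far along. C4-C7 at the transition state of the 2-pyridyl member, 2.48 Å, is shorter than C2-C3, 2.54 Å. C4-C7 at the transition state of the 4-fluorophenyl member, 2.48 Å, and C2-C3, 2.49 Å, are about the same. C4-C7 at the transition state of the 2-thienyl member, 2.50 Å, and C2-C3, 2.47 Å, are about the same. The remaining structure has C4-C7 at 2.50 Å and C2-C3 at 2.47 Å at the transition state of the 3-pyridyl member.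

And the charge on C3 at the transition state? The six stand in rising order of the charge on C3 at the transition state: the ethoxy member, -0.39 e; the isopropyl member, -0.28 e; the 4-fluorophenyl member, -0.24 e, and the 2-pyridyl member, -0.23 e, and the 2-thienyl member, -0.23 e, and the 3-pyridyl member, -0.23 e, about the same.

Among the six members, in five of the six pairs that differ in both, the lower barrier in electronic energy above the separated molecules at ωB97M-V/def2-TZVP//B3LYP-D3(BJ)/def2-SVP in the gas phase goes with the less negative charge on C3 at the transition state, in the other one with the more negative; in three further pairs the barrier differs though that charge does not.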